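This case begins with a forecaster who could see the structures, the bonds that change, the level, the medium and the question, and who could see no number from the calculation. The structures are these: `[CH:6]#[N+:8][CH2-:1].c1cncc([C:3]#[CH:2])c1>>c1cncc([C:3]2=[CH:2][CH2:1][N:8]=[CH:6]2)c1`. The step drawn here, read from left to right, is a 1,3-dipolar cycloaddition of a nitrile ylide to an alkyne. Partner A is `[CH:6]#[N+:8][CH2-:1]`, which bears C1, C6 and N8, and partner B is `[CH:2]#[C:3]c1cccnc1`, which bears C2 and C3. Two bonds form, C6-C3 and C1-C2. C1 is the methylene end of partner A, C6 is its other carbon, and the pyridyl ring stands on C3. The product is a five-membered ring that carries the pyridyl ring as a substituent. Outside the forecaster's view lay the lengths at the transition state, the height of the barrier and the position of the transition state along the path. Those are the items that this discussion can examine one at a time.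

The forecaster pictured partner A as a reactive, electron-rich dipole with a nucleophilic methylene end, probably the wrong end to single out, since in the usual picture of such a nitrile ylide the nitrile carbon, C6, is the more nucleophilic one. It reasoned that the filled orbital of this dipole would donate into the empty orbital of partner B. The forecaster argued that the pyridyl ring would lower that acceptor orbital and would concentrate its largest coefficient on C2. It judged C2 to be the open end of the alkyne as well. The forecaster concluded that C1-C2 would be the shorter forming bond at the transition state. C6-C3 was expected to be the longer one, with the aryl ring on C3 and with C6 taken, again probably wrongly, as the less nucleophilic end of the dipole. The forecaster reasoned that the barrier would rest on the reactivity of the dipole and on the activation of the alkyne by the pyridyl ring. It argued that forming two new bonds from a dipole and a triple bond would release much energy and that this would place the transition state early.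

Along the path the bonds change in one stage. The optimised transition state places C6-C3 at 2.54 Å at the transition state. The forecast of 2.60 Å for C6-C3 is 0.06 Å longer than the calculated value and counts as a hit. The other forming bond stands with C1-C2 at 2.37 Å. The forecast of 2.20 Å for C1-C2 is 0.17 Å shorter than the calculated value. The two new bonds close out at C6-C3 at 1.48 Å at the product end of the path and C1-C2 at 1.50 Å.

By bond order is meant the Wiberg bond order in the IAO basis, by charge the IAO charge, at B3LYP-D3(BJ)/def2-SVP. In those terms the saddle point carries a C6-C3 bond order of 0.17 at the transition state and a C1-C2 bond order of 0.24. The bonds already present in the partners show a C3-C2 bond order of 2.59 and an N8-C1 bond order of 1.46. In terms of progress, C6-C3 has made 16% of its change in bond order, and C1-C2 has made 23% of its change in bond order. The two forming bonds have made 20% of their change in bond order on average. The blind forecast that the transition state would be early holds: the transition state is early.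

On the flow of charge, partner A has given up 0.12 e of charge at the transition state and partner B has taken up 0.12 e of charge at the transition state. Within partner A, the calculation pairs a charge of -0.28 e on C1 at the reactant end of the path with a charge of -0.22 e on C1 at the transition state. The other end of the dipole pairs a charge of -0.21 e on C6 at the reactant end of the path with a charge of -0.12 e on C6 at the transition state.

For the energies, here the level is ωB97M-V/def2-TZVP//B3LYP-D3(BJ)/def2-SVP in the gas phase, energies are told in electronic energy and a barrier is measured from the separated molecules, save where something else is named. Among the frontier orbitals, the calculation places the HOMO of partner A at -5.8 eV at B3LYP-D3(BJ)/def2-SVP and the LUMO of partner B at -1.5 eV at B3LYP-D3(BJ)/def2-SVP. The opposite pairing has the HOMO of partner B at -6.9 eV at B3LYP-D3(BJ)/def2-SVP and the LUMO of partner A at -0.5 eV at B3LYP-D3(BJ)/def2-SVP. The gap from the HOMO of partner A to the LUMO of partner B at B3LYP-D3(BJ)/def2-SVP, 4.3 eV, is smaller than the gap from the HOMO of partner B to the LUMO of partner A at B3LYP-D3(BJ)/def2-SVP, 6.4 eV.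

The cost of reaching the saddle point can be divided into distortion and interaction. The electronic distortion energy of partner B at B3LYP-D3(BJ)/def2-SVP in the gas phase, 6.6 kcal/mol, is smaller than that of partner A, 10.1 kcal/mol. The 10.1 kcal/mol of electronic energy to distort partner A, the 6.6 kcal/mol of electronic energy to distort partner B and the electronic interaction energy of -10.2 kcal/mol between them add up to the barrier of 6.5 kcal/mol in electronic energy above the separated molecules at B3LYP-D3(BJ)/def2-SVP in the gas phase. For the step as a whole, the calculation arrives at a reaction energy of -94.9 kcal/mol in electronic energy between the separate, relaxed molecules of the two sides at ωB97M-V/def2-TZVP//B3LYP-D3(BJ)/def2-SVP in the gas phase. The last energy to place is the height of the step, a barrier that comes to 9.0 kcal/mol in electronic energy above the separated molecules at ωB97M-V/def2-TZVP//B3LYP-D3(BJ)/def2-SVP in the gas phase. The blind forecast of 8.0 kcal/mol for the barrier in electronic energy above the separated molecules at ωB97M-V/def2-TZVP//B3LYP-D3(BJ)/def2-SVP in the gas phase lies 1.0 kcal/mol under the calculated value and counts as a hit.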